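`N#CC[N:2]=[N+:6]=[N-:1].CO[C:9](C)=[CH2:4]`

The bonds to be made and broken are those among N1, N2, N6, C4 and C9 in `N#CC[N:2]=[N+:6]=[N-:1].CO[C:9](C)=[CH2:4]>>CO[C@:9]1(C)[N:1]=[N:6][N:2](CC#N)[CH2:4]1`. As drawn, from left to right, this step is a 1,3-dipolar cycloaddition of an azide to an alkene.

Which bonds are new on the product side? N2-C4 forms between the substituted nitrogen of the azide and the methylene end of the alkene. N1-C9 forms between the terminal nitrogen of the azide and the substituted carbon of the alkene.

Which bonds give way? N2-N6 drops to a single bond, and C4-C9 drops to a single bond. No atom leaves either molecule: the two reactants become one product.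

What are the reactants? The azide `N#CC[N:2]=[N+:6]=[N-:1]` is a chain of three nitrogens; N2 carries a methylene group bearing the cyano group, N6 has the formal plus charge, and N1 has the formal minus charge. The alkene `[CH2:4]=[C:9](C)OC` has C4 as its methylene end, and C9 carries a methoxy group and a methyl group.

What is the product? It is `CO[C@@:9]1(C)[CH2:4][N:2](CC#N)[N:6]=[N:1]1`, a neutral ring of five atoms with no formal charges. N2 now has three single bonds, and C9 is a stereocentre bearing oxygen, methyl, N1 and C4.

A reaction energy is the difference between the separate, relaxed molecules of the two sides; both levels are run on one set of geometries, from B3LYP-D3(BJ)/def2-SVP; electronic energies in the gas phase are used throughout. This step's reaction energy reads -21.0 kcal/mol at B3LYP/def2-SVP and -28.3 kcal/mol at B3LYP-D3(BJ)/def2-SVP; the shift is -7.3 kcal/mol. In this class, with 636 steps counted, the median shift is -7.5 kcal/mol, with eight of ten between -9.2 kcal/mol and -6.0 kcal/mol; this step is among those counted and lies inside that span. For a further step in this class, the estimate of the reaction energy at B3LYP-D3(BJ)/def2-SVP is the value at B3LYP/def2-SVP less 7.5 kcal/mol; 1.7 kcal/mol is the margin (how far that span reaches from its median); it is the shift's spread that the margin measures: how near either level comes to the true value is another matter. This step by the rule: -21.0 kcal/mol less 7.5 kcal/mol comes to -28.5 kcal/mol; the calculation at B3LYP-D3(BJ)/def2-SVP has -28.3 kcal/mol, 0.2 kcal/mol away, inside the margin.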